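This case concerns two small silicon compounds, drawn as `C[Si:7][N:6]1CCOCC1.C[SiH3:3]>>C[Si@H:7]([N:6]1CCOCC1)[SiH2:3]C`. On the left, Si7 carries two groups: a methyl group and N6, the nitrogen of a saturated six-membered ring that also holds one oxygen and four carbons. Its partner has a methyl group on Si3, along with H3 and two further hydrogens. On the right, Si7 holds four groups: its methyl group, N6, Si3 and the former H3. So Si7-Si3 and Si7-H3 form and Si3-H3 breaks, all in the same step, while Si3 keeps its methyl group and its two other hydrogens.

As drawn, from left to right, this step is an insertion of a silylene into the Si-H bond of a hydrosilane. The silylene in this step bears a group bonded through nitrogen on its silicon.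

The structures stop there, and the energies remain open. How high does the saddle point of this step lie, and how far does that number differ from one level of theory to the next? What does the reaction energy come to at each of those levels? The saddle point and the minima on both sides were optimised at B3LYP-D3(BJ)/def2-SVP in gas phase, and each further level discussed here is a single point on those geometries. What follows is electronic energy at B3LYP-D3(BJ)/def2-SVP in the gas phase wherever nothing else is named, with each barrier counted from the separated molecules.

The shifts come first, beginning with the level that keeps the basis set of the geometry's own level: going from B3LYP-D3(BJ)/def2-SVP to B3LYP/def2-SVP//B3LYP-D3(BJ)/def2-SVP, in electronic energy in the gas phase, raises the barrier, counted from the separated molecules, by 5.0 kcal/mol. The next shift belongs to a level that differs in its basis set too: going from B3LYP-D3(BJ)/def2-SVP to ωB97M-V/def2-TZVP//B3LYP-D3(BJ)/def2-SVP, in electronic energy in the gas phase, lowers the barrier, counted from the separated molecules, by 1.2 kcal/mol. As for the barriers themselves, on the geometries optimised at B3LYP-D3(BJ)/def2-SVP, the saddle point's and those of the minima on both sides, the barrier in electronic energy above the separated molecules in the gas phase comes to 19.6 kcal/mol at B3LYP-D3(BJ)/def2-SVP, 24.6 kcal/mol at B3LYP/def2-SVP, 20.6 kcal/mol at M06-2X/6-31G(d) and 18.4 kcal/mol at ωB97M-V/def2-TZVP.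

Now the two sides of the step, taken level by level in the same sequence. The step as drawn carries a reaction energy of -33.8 kcal/mol in electronic energy between the separate, relaxed molecules of the two sides at B3LYP-D3(BJ)/def2-SVP in the gas phase. Beside it stands a reaction energy of -27.4 kcal/mol in electronic energy between the separate, relaxed molecules of the two sides at B3LYP/def2-SVP//B3LYP-D3(BJ)/def2-SVP in the gas phase. The third entry for this step is a reaction energy of -32.9 kcal/mol in electronic energy between the separate, relaxed molecules of the two sides at M06-2X/6-31G(d)//B3LYP-D3(BJ)/def2-SVP in the gas phase. The account of this one case closes with a reaction energy of -32.6 kcal/mol in electronic energy between the separate, relaxed molecules of the two sides at ωB97M-V/def2-TZVP//B3LYP-D3(BJ)/def2-SVP in the gas phase.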